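Begin with what the forecaster could see, and what not. You hand it the structures, the bonds that change, the level and the medium, and you hold back every number of the calculation. So it has to work as you would at the board.

Here is the step as drawn: `CO[c:3]1[cH:7][cH:5]c(=O)o[cH:9]1.C[C:8]#[CH:1]>>CO[C:3]1=[CH:7][C@@H:5]2C(=O)O[C@H:9]1[C:8](C)=[CH:1]2`. The step drawn here, read from left to right, is a Diels-Alder reaction of a 2-pyrone with an alkyne. Partner A is `CO[c:3]1[cH:7][cH:5]c(=O)o[cH:9]1`, which bears C3, C5, C7 and C9, and partner B is `[CH:1]#[C:8]C`, which bears C1 and C8.

Read the drawing with me. Partner A is a six-membered ring with one ring oxygen and a carbonyl group. C3 carries the methoxy group, C5 is the ring carbon next to the carbonyl carbon, and C9 is the ring carbon bonded to the ring oxygen. In partner B, C8 carries the methyl group and C1 is the terminal carbon. Two bonds form, C5-C1 and C9-C8, and the product has C7-C3 and C1-C8 drawn as double bonds.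

What might the forecaster make of the two ends of the ring? The forecaster reasoned that C5 would be the electron-poor end, with the carbonyl pulling density away from it, but that reasoning is mistaken: the carbonyl draws π density from C7 and C9 rather than from C5. It reasoned that C9 would be the electron-rich end, since the ring oxygen and the methoxy group should both push density toward it, but it was mistaken about the ring oxygen, which pushes π density toward C3 and C5 instead. The forecaster thought that the methyl group on C8 would leave C1 as the nucleophilic carbon of partner B. It inferred that C5-C1 should be the shorter of the two forming bonds at the transition state, and that C9-C8 should be noticeably longer. From those two lengths the forecaster concluded that the transition state would be central.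

And the height of the barrier? The forecaster argued that an alkyne should be a poorer partner than an alkene. It expected a further cost from the bridged product and from giving up the stabilization of the pyrone ring. It judged that the methoxy and carbonyl groups would offset only part of those costs.

Now to the calculation. The path runs in one stage, and its saddle point has a single imaginary frequency of 494i cm-1.

How long are the two new bonds there? In the optimised structure you find C5-C1 measuring 2.31 Å at the transition state. The forecast of 2.18 Å for C5-C1 is 0.13 Å shorter than the calculated value and counts as a hit. The other new bond shows C9-C8 measuring 2.20 Å. The forecast of 2.42 Å for C9-C8 is 0.22 Å longer than the calculated value. The guess that C5-C1 would be the shorter forming bond does not hold: C9-C8 is the shorter. For comparison you have C5-C1 measuring 1.53 Å at the product end of the path and C9-C8 measuring 1.53 Å.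

Charges are IAO charges and bond orders are Wiberg bond orders in the IAO basis, at B3LYP-D3(BJ)/def2-SVP. The forming bonds carry a bond order of 0.30 for C5-C1 at the transition state and a bond order of 0.33 for C9-C8. In the ring of partner A you read a bond order of 1.37 for C7-C3, a bond order of 1.41 for C5-C7 and a bond order of 1.31 for C3-C9. The old triple bond of partner B stands at a bond order of 2.47 for C1-C8. C5-C1 has covered 30% of the way to its product bond order, and C9-C8 has covered 34% of the way to its product bond order. The two forming bonds have made 32% of their change in bond order on average. The blind forecast that the transition state would be central does not hold: the transition state is early.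

What does the step cost? What follows is free energy (low modes after Grimme, 1 M) at ωB97M-V/def2-TZVP on geometries from B3LYP-D3(BJ)/def2-SVP in the gas phase wherever nothing else is named, with each barrier counted from the complex of the two partners. Start with the price of the change of shape: the electronic distortion energy of partner A at B3LYP-D3(BJ)/def2-SVP in the gas phase, 20.0 kcal/mol, is larger than that of partner B, 12.9 kcal/mol. Against it stands an electronic interaction energy of -13.8 kcal/mol between the two distorted partners at the transition state at B3LYP-D3(BJ)/def2-SVP in the gas phase. Which pair of frontier orbitals lies closer in energy? The gap from the HOMO of partner A to the LUMO of partner B at B3LYP-D3(BJ)/def2-SVP, 7.3 eV, is larger than the gap from the HOMO of partner B to the LUMO of partner A at B3LYP-D3(BJ)/def2-SVP, 5.4 eV. For the whole step you have a reaction energy in free energy (low modes after Grimme, 1 M) between the minima at the two ends of the path at ωB97M-V/def2-TZVP//B3LYP-D3(BJ)/def2-SVP in the gas phase that comes to -36.0 kcal/mol.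

And the barrier itself? Keeping the structures of the saddle point and of the minima on both sides as B3LYP-D3(BJ)/def2-SVP gave them, the barrier in free energy (low modes after Grimme, 1 M) above the complex of the two partners in the gas phase is 24.9 kcal/mol at B3LYP-D3(BJ)/def2-SVP, 27.1 kcal/mol at B3LYP/6-31G(d), 27.0 kcal/mol at M06-2X/def2-TZVP, 28.6 kcal/mol at ωB97X-D/6-311+G(d,p) and 26.9 kcal/mol at ωB97M-V/def2-TZVP. The blind forecast of 27.0 kcal/mol for the barrier in free energy (low modes after Grimme, 1 M) above the complex of the two partners at ωB97M-V/def2-TZVP//B3LYP-D3(BJ)/def2-SVP in the gas phase lies 0.1 kcal/mol over the calculated value and counts as a hit.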